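How close can somebody come to the barrier and the transition state of this step with only the structures to go on?

Begin with what the forecaster could see: the two structures, the bonds that change, the level, the medium and the question asked. No number of the calculation was in view, neither an energy nor a length.

So let us read the same drawing. The step as drawn is `C1CC[CH:5]=[N+:9]([O-:7])C1.C1COC([C:4]#[CH:1])O1>>C1CC[C@@H:5]2[N:9](C1)[O:7][CH:1]=[C:4]2C1OCCO1`. As drawn, from left to right, this step is a 1,3-dipolar cycloaddition of a nitrone to an alkyne. Partner A is `[O-:7][N+:9]1=[CH:5]CCCC1`, which bears C5, O7 and N9, and partner B is `[CH:1]#[C:4]C1OCCO1`, which bears C1 and C4.

In partner A, C5 carries a double bond to N9, and N9 bears O7, which carries the negative charge. C5 and N9 both belong to a six-membered ring. In partner B, C4 and C1 share a triple bond. C1 carries a hydrogen, and C4 bears a five-membered ring with two oxygens. Two bonds form, C5-C4 and O7-C1. C5-N9 drops to a single bond, and C4-C1 is drawn as a double bond in the product. A new ring of five atoms closes, and it holds C5, N9, O7, C1 and C4.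

The forecaster reasoned that the ring on C4 would neither strongly polarize the alkyne nor block the approach of partner A. It thought the alkyne would have to bend away from linearity and the nitrone would lose its delocalization. The forecaster expected a barrier set by these costs, with no strong activation on either partner.

The forecaster mistook C5 for the nucleophilic terminus, which in a nitrone is the oxygen, and argued that C4 would be the more electrophilic site. It reasoned that C5-C4 should therefore be the more advanced bond. It expected O7-C1 to be somewhat longer than C5-C4 at the transition state. The forecaster pictured both forming bonds well over their final lengths and the alkyne still far from bent. The forecaster concluded that the transition state should sit in the middle of the path.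

Now to the calculation, and to the energies. Unless something else is named, barriers are counted from the complex of the two partners and given in electronic energy, in the gas phase, at ωB97M-V/def2-TZVP//B3LYP-D3(BJ)/def2-SVP. The saddle point on this path has a single imaginary frequency of 381i cm-1. How high is that saddle point? The barrier in electronic energy above the complex of the two partners in the gas phase, always with the saddle point and the minima on both sides as optimised at B3LYP-D3(BJ)/def2-SVP, comes to 15.0 kcal/mol at B3LYP-D3(BJ)/def2-SVP, 14.9 kcal/mol at B3LYP-D3(BJ)/6-31G(d), 15.5 kcal/mol at PBE0-D3(BJ)/def2-TZVP, 19.6 kcal/mol at ωB97X-D/6-311+G(d,p) and 18.1 kcal/mol at ωB97M-V/def2-TZVP. The blind forecast of 15.5 kcal/mol for the barrier in electronic energy above the complex of the two partners at ωB97M-V/def2-TZVP//B3LYP-D3(BJ)/def2-SVP in the gas phase lies 2.6 kcal/mol under the calculated value. For the full step, the calculation gives a reaction energy of -42.8 kcal/mol at ωB97M-V/def2-TZVP//B3LYP-D3(BJ)/def2-SVP in the gas phase, in electronic energy, between the minima at the two ends of the path.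

Turn now to the geometry of the saddle point. The optimised structure has C5-C4 at 2.26 Å at the transition state. The forecast of 2.20 Å for C5-C4 is 0.06 Å shorter than the calculated value and counts as a hit. The same structure has O7-C1 at 1.99 Å. The forecast of 2.32 Å for O7-C1 is 0.33 Å longer than the calculated value. The product has C5-C4 at 1.51 Å at the product end of the path and O7-C1 at 1.35 Å.

Lengths are one measure, and bond orders are another. By bond order is meant the Wiberg bond order in the IAO basis, by charge the IAO charge, at B3LYP-D3(BJ)/def2-SVP. The calculation finds C5-C4 with a bond order of 0.32 at the transition state and O7-C1 with a bond order of 0.38. The guess that C5-C4 would be the shorter and more advanced of the two forming bonds does not hold. Among the bonds already present in the partners stand C5-N9 with a bond order of 1.39, C4-C1 with a bond order of 2.45 and O7-N9 with a bond order of 1.20.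

Charge passes between the partners as well: partner A has given up 0.10 e of charge at the transition state, and partner B has taken up 0.10 e of charge at the transition state. The motion across the saddle point can be split up too: C5-C4 makes up 52% of the stretching of the two forming bonds in the imaginary mode, and O7-C1 makes up 48% of the stretching of the two forming bonds in the imaginary mode.

How far have the forming bonds come at this point? C5-C4 stands at 32% of its change in bond order at the transition state, and O7-C1 stands at 34% of its change in bond order. On average the two forming bonds stand at 33% of their change in bond order. The blind forecast that the transition state would be central does not hold: the transition state is early.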